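Question: for the ring closure `C/[CH:2]=[C:7](\C)[N:3]=[O:8]>>C[CH:2]1[O:8][N:3]=[C:7]1C`, how high is the barrier at each of the levels applied to the same set of stationary points?

Answer. The bonds change within a ring of four reacting atoms at the saddle point: C2, C7, N3 and O8. In the reactant `C/[CH:2]=[C:7](\C)[N:3]=[O:8]` these four atoms form an open chain. C2 is doubly bonded to C7, C7 carries a methyl group and is singly bonded to N3, and N3 is doubly bonded to the terminal O8. C2 bears a methyl group and one hydrogen. In the product `C[CH:2]1[O:8][N:3]=[C:7]1C` the chain ends are joined. One bond forms, C2-O8, and no bond breaks. Within the chain the drawn bonds alternate the other way round: C7-C2 drops to a single bond, C7-N3 rises to a double bond, and N3-O8 drops to a single bond. The product is thus a four-membered heterocycle that still carries both methyl groups.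

The saddle point and the two minima beside it were optimised at B3LYP-D3(BJ)/def2-SVP in the gas phase, and each further level is a single point on those structures. What does the closure cost at the level of the optimisation, and what do the other three levels assign to it? How does each differ from the starting level? As a convention, energies are given in electronic energy at B3LYP-D3(BJ)/def2-SVP in the gas phase, unless something else is named, and a barrier is counted from the minimum at the reactant end of the path.

For the climb to the saddle point, with the saddle point and the minima on both sides kept as optimised at B3LYP-D3(BJ)/def2-SVP, the barrier in electronic energy above the minimum at the reactant end of the path in the gas phase comes to 30.4 kcal/mol at B3LYP-D3(BJ)/def2-SVP, 30.3 kcal/mol at B3LYP/def2-SVP, 34.2 kcal/mol at M06-2X/def2-TZVP and 31.2 kcal/mol at ωB97M-V/def2-TZVP.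

The reaction energies come next, in the same order of levels. The level of the optimisation yields a -4.3 kcal/mol reaction energy in electronic energy between the minima at the two ends of the path at B3LYP-D3(BJ)/def2-SVP in the gas phase. Leaving out the empirical term leads to a -4.7 kcal/mol reaction energy in electronic energy between the minima at the two ends of the path at B3LYP/def2-SVP//B3LYP-D3(BJ)/def2-SVP in the gas phase. The third level returns a -8.1 kcal/mol reaction energy in electronic energy between the minima at the two ends of the path at M06-2X/def2-TZVP//B3LYP-D3(BJ)/def2-SVP in the gas phase. The fourth has a -8.8 kcal/mol reaction energy in electronic energy between the minima at the two ends of the path at ωB97M-V/def2-TZVP//B3LYP-D3(BJ)/def2-SVP in the gas phase.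

Now the shifts of the barrier against the level of the optimisation. Going from B3LYP-D3(BJ)/def2-SVP to B3LYP/def2-SVP//B3LYP-D3(BJ)/def2-SVP, in electronic energy in the gas phase, moves the barrier, counted from the minimum at the reactant end of the path, by 0.0 kcal/mol, which counts as about the same. Going from B3LYP-D3(BJ)/def2-SVP to M06-2X/def2-TZVP//B3LYP-D3(BJ)/def2-SVP, in electronic energy in the gas phase, raises the barrier, counted from the minimum at the reactant end of the path, by 3.9 kcal/mol. Going from B3LYP-D3(BJ)/def2-SVP to ωB97M-V/def2-TZVP//B3LYP-D3(BJ)/def2-SVP, in electronic energy in the gas phase, moves the barrier, counted from the minimum at the reactant end of the path, by 0.8 kcal/mol, which counts as about the same.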